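Bonds to make in `CC(C)/[CH:3]=[S+:8]/[O-:1].C[C:5]#[C:9]c1ncco1>>CC(C)[C@H:3]1[S:8][O:1][C:5](C)=[C:9]1c1ncco1`: C3-C9 and O1-C5. The step drawn here, read from left to right, is a 1,3-dipolar cycloaddition of a sulfine (a thiocarbonyl oxide) to an alkyne. This sulfine has two forms, and this step starts from the one with the larger group on carbon across from the oxygen; its barrier and reaction energy count from that form alone.

Start with the sulfine `CC(C)/[CH:3]=[S+:8]/[O-:1]`. C3 carries one hydrogen and an isopropyl group and is double-bonded to S8; S8 bears the formal plus charge, and O1, singly bonded to S8, bears the formal minus. The alkyne `C[C:5]#[C:9]c1ncco1` has its triple bond between C5 and C9. C5 carries a methyl group. C9 carries an oxazole ring, joined through the ring carbon that stands between the ring's nitrogen and its oxygen. The new C3-C9 bond joins the sulfine carbon to the oxazole-bearing alkyne carbon, and the new O1-C5 bond joins the sulfine oxygen to the methyl-bearing alkyne carbon. No bond breaks outright: C3-S8 drops to a single bond, and C9-C5 becomes a double bond. The product `C[C:5]1=[C:9](c2ncco2)[C@@H:3](C(C)C)[S:8][O:1]1` has no formal charges and holds a new five-membered ring of C3, S8, O1, C5 and C9, with C3 now a stereocentre bearing hydrogen, isopropyl, S8 and C9.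

Barriers from the complex of the two partners, in electronic energy, in the gas phase, on geometries optimised at B3LYP-D3(BJ)/def2-SVP. 21.4 kcal/mol at B3LYP/def2-SVP, 18.2 kcal/mol at B3LYP-D3(BJ)/def2-SVP: this step's barrier moves by -3.2 kcal/mol between the two. In its class, 50 steps computed alike, the same change comes to -2.9 kcal/mol in the median and to between -4.0 kcal/mol and -1.4 kcal/mol in eight of ten: this step lies inside that span. For a next step computed alike expect the barrier at B3LYP-D3(BJ)/def2-SVP within 1.5 kcal/mol of its barrier at B3LYP/def2-SVP plus the class's median: eight of ten or more of the counted steps lay inside. Left as it stands, this step's 21.4 kcal/mol at B3LYP/def2-SVP lies 3.2 kcal/mol from its barrier at B3LYP-D3(BJ)/def2-SVP; with the median added the sum reads 18.5 kcal/mol and misses by 0.3 kcal/mol: within the allowance. This step is one of the 50 steps counted.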